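`[H]/N=[C:6](\C/[N:9]=[C:2](/C)N)[NH:7]C`

The bonds to make and break sit among N7, C2, C6 and N9: `[H]/N=[C:6](\C/[N:9]=[C:2](/C)N)[NH:7]C>>[H]/N=[C:6]1\C[N:9]1[C@:2](C)(N)[NH:7]C`. In this step, as in every member of its class, two carbon-nitrogen bonds form, a carbon-nitrogen bond breaks and a carbon-nitrogen double bond becomes a single bond; the members are steps that start from one molecule, all from a public data set and recomputed here. Of a structure only the changing bonds, and which of them have an atom in common, decide on membership; 10 non-hydrogen atoms is the largest member's size.

The reactant is one open chain. C6 carries an imine nitrogen with its hydrogen, the nitrogen N7 and a methylene carbon. N7 bears a methyl group and a hydrogen. The methylene carbon is bonded to N9, which bears no hydrogen and is double-bonded to C2. C2 carries a methyl group and an amino group.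

N7-C6 breaks and N7-C2 forms, which puts the methylamino group on C2. C6-N9 forms across the methylene carbon, and C2-N9 drops to a single bond. At the saddle point the reacting atoms N7, C2, N9 and C6 form a ring of four atoms.

New in the product is a three-membered ring of C6, the methylene carbon and N9, with the imine nitrogen on C6 outside the ring. N9 now bears three single bonds, to the methylene carbon, C6 and C2. C2 now bears four single bonds, to its methyl group, its amino group, N7 and N9, and is a stereocentre.

The two barriers told here count from the minimum at the reactant end of the path; in this class one molecule passes through the saddle point; all at B3LYP-D3(BJ)/def2-SVP in the gas phase, the geometries and harmonic frequencies too. The zero-point energy is the vibrational energy left at absolute zero; the saddle point's share less the starting point's is added to the electronic barrier. This step's barrier is 76.9 kcal/mol in electronic energy and 75.9 kcal/mol with zero-point energy: a correction of -1.0 kcal/mol. 97 of this class's steps give a median correction of -1.9 kcal/mol; their middle four fifths span -3.4 kcal/mol to -1.0 kcal/mol; the step told here lies at the upper end of that range. A margin of 1.5 kcal/mol around the electronic barrier less 1.9 kcal/mol took in at least four in five of these steps: keep it for a further step. On this step the rule predicts 75.0 kcal/mol, the calculation finds 75.9 kcal/mol, 0.9 kcal/mol away, inside the margin.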